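Which groups sit on the atoms that react? The ring `[cH:11]1[cH:5][n:3][n:10][cH:7][n:4]1` has six atoms, three of them nitrogen. C5 carries a hydrogen and stands between C11 and N3. C7 also carries a hydrogen and stands between N10 and N4. These two carbons lie opposite each other across the ring. The alkene `C[Se][CH:8]=[CH2:6]` has two carbons. C8 bears the selenium with its methyl group, and C6 is a methylene end.

What has to change between these two molecules? The reaction as drawn is `[cH:11]1[cH:5][n:3][n:10][cH:7][n:4]1.C[Se][CH:8]=[CH2:6]>>C[Se][C@H:8]1[C@H:5]2[CH:11]=[N:4][C@H:7]([N:10]=[N:3]2)[CH2:6]1`. The step drawn here, read from left to right, is a Diels-Alder reaction of an azine with an alkene. Two bonds form, C5-C8 and C7-C6. C8-C6 drops to a single bond, while N3-N10 and C11-N4 each rise to a double bond. In the drawn product three bridges join C5 and C7: one through N3 and N10, one through C11 and N4, and one through C8 and C6. The selenium stays on C8.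

What should one expect from these structures alone? The forecaster reasoned that the ring nitrogens would draw electron density from the ring carbons, so the ring should act as the acceptor and the alkene as the donor. The methylselanyl group was thought to push density toward C6. The forecaster reasoned that two nitrogen neighbours would make C7 the most electron-deficient carbon of the ring. The strongest pairing should then match C6 with C7. The forecaster concluded that C7-C6 would change before C5-C8. It argued that the gas phase would disfavour charge separation, so the path should run in one stage. The transition state should stand in a central position, with the new bonds partly developed. The forecaster reasoned that the methylselanyl group would be a middling donor and that the ring would have to pay for giving up its delocalised system; it guessed the height of the barrier from these two.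

Now the calculation takes over. What follows is electronic energy at B3LYP-D3(BJ)/def2-SVP in the gas phase wherever nothing else is named, with each barrier counted from the complex of the two partners. By bond order is meant the Wiberg bond order in the IAO basis.

What do the two new bonds look like near the top of the climb? The atoms to watch are the four carbons C5, C8, C7 and C6. At 50% of the stretch of the path in which the bonds change the electronic energy at B3LYP-D3(BJ)/def2-SVP in the gas phase is 23.9 kcal/mol above the complex of the two partners, with C5-C8 at 2.27 Å (bond order 0.32), C7-C6 at 2.02 Å (0.46).

Where does the transition state lie? The transition state lies at 51% of the stretch of the path in which the bonds change. On its position along the path, the blind forecast that the transition state would be central holds: judged by how far the bond changes have come, the transition state is central.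

How high is the climb? The calculation gives a barrier in electronic energy above the complex of the two partners at B3LYP-D3(BJ)/def2-SVP in the gas phase that comes to 23.9 kcal/mol. A second calculation gives a barrier in electronic energy above the complex of the two partners at ωB97M-V/def2-TZVP//B3LYP-D3(BJ)/def2-SVP in the gas phase that comes to 25.6 kcal/mol. The blind forecast of 18.0 kcal/mol for the barrier in electronic energy above the complex of the two partners at B3LYP-D3(BJ)/def2-SVP in the gas phase came out 5.9 kcal/mol too low.

Do the two new bonds change together or one after the other? As for their sequence, the blind forecast that C7-C6 would change before C5-C8 along the path has the numbers leaning in its favour: they put C7-C6 ahead, though not by enough on every measure for a firm call.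

The shape of the whole path is a separate question. The forecast that the path would run in one stage holds: along the path the bonds change in one stage.

What remains is the far end of the stretch, and the same four carbons are the place to look. At 100% of the stretch of the path in which the bonds change the electronic energy at B3LYP-D3(BJ)/def2-SVP in the gas phase is 1.5 kcal/mol below the complex of the two partners, with C5-C8 at 1.71 Å (bond order 0.87), C7-C6 at 1.59 Å (0.93).

At 100% of that stretch the path is not yet at its end: the energy there lies 5.5 kcal/mol above the minimum at the product end of the path. The step has a reaction energy in electronic energy between the minima at the two ends of the path at B3LYP-D3(BJ)/def2-SVP in the gas phase that comes to -7.0 kcal/mol. This step's reaction energy is better taken from ωB97M-V/def2-TZVP, which on the same geometries gives -12.8 kcal/mol.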